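How far along its path does the saddle point of this step lie, and where does that place it among steps of its kind?

Begin at the reactant end of the path, before any bond has started to change. The molecule there stands on the left of the reaction as drawn: `COc1ccc([C:3]2=[CH:1][CH2:5][CH2:7]2)cc1>>COc1ccc([C:3]([CH:1]=[CH2:5])=[CH2:7])cc1`. The step drawn here, read from left to right, is an electrocyclic ring opening of a cyclobutene.

Take the left side and walk round the ring. Four carbons make it up: C3, C1, C5 and C7. C3 and C1 share the ring's double bond. C1 carries one hydrogen and is joined onward to C5. C5 and C7 are both methylene carbons, linked to each other by a single bond, and C7 closes the ring back onto C3. Every atom of this four-membered ring is a reacting atom.

Now look at what these four atoms bear. C3 is the one ring carbon with a group on it: a phenyl ring, attached directly, which carries a methoxy group at the para position. C1 bears a single hydrogen, and C5 and C7 bear two hydrogens each. The phenyl ring therefore sits on C3, one of the two carbons of the ring's double bond, and next to both C1 and C7.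

Now the right side. The ring is gone, and the same four carbons form an open chain in the order C7, C3, C1, C5. C7 and C5 are now methylene ends, and C3 still carries the methoxyphenyl group, on an inner carbon of the chain. No atom enters or leaves, so the two structures are isomers.

Setting the two sides against each other gives the bond changes. C5-C7 breaks. C5-C1 rises to a double bond. C3-C7 rises to a double bond. C1-C3 drops to a single bond. No new pair of atoms becomes bonded: one bond is lost, and the other three join the same atoms on both sides and change in order alone. C5 and C7, neighbours in the ring, end up at opposite ends of the chain.

How far has the breaking bond C5-C7 come at the saddle point, and how does that compare with other steps of the class?

A bond's progress is the share made of its change in Wiberg bond order from end to end of the path; the energies, electronic, in the gas phase, at B3LYP-D3(BJ)/def2-SVP, count from the minimum at the reactant end of the path. The step has a barrier of 35.5 kcal/mol and a reaction energy of -4.3 kcal/mol. At the saddle point C5-C7 measures 2.15 Å (bond order 0.62). 42%: so far the breaking bond has come at the saddle point; over 210 steps of the class, computed alike, the median is 45%, and the middle eight tenths run from 41% to 49%: this step lies at the lower edge of that span, within a point of its end. Of these steps the half with a reaction energy of -9.5 kcal/mol or under has its saddle points at a median of 46%, the other half at 43%: 3 points apart, the more downhill half the further along, but step by step no tie bears it out (a correlation of +0.08 between reaction energy and progress): in this class the two halves do not part clearly; this step is of the less downhill half. Its class beside two others computed alike, in the order of their median reaction energies; each gives that median and the median of how far the bonds have come at the saddle points: 120 steps of the kind a 1,3-dipolar cycloaddition of an azomethine imine to an alkene: -37.5 kcal/mol, 31%; 43 steps of the kind a retro-Diels-Alder loss of an alkene from a bicyclooctadiene to an arene: -10.3 kcal/mol, 50%; this step's own class, 210 steps: -9.5 kcal/mol, 45%. In this step's class the bonds have come within 4 points of the class's median in eight of ten or more of the steps: so much to allow for on a next step of the class.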